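The question is which bonds change in the step `CC(C)(C)[C@H:3]1[CH:9]=[CH:1][CH2:2][O:5][C:7]1=O>>CC(C)(C)/[CH:3]=[CH:9]\[CH:1]=[CH2:2].O=[C:7]=[O:5]` and how high its barrier is.

The reactant `CC(C)(C)[C@H:3]1[CH:9]=[CH:1][CH2:2][O:5][C:7]1=O` is a ring of six atoms, in the order C3, C9, C1, C2, O5, C7. C3 bears a tert-butyl group and one hydrogen, and it is the one stereocentre of the ring. It is bonded to the carbonyl carbon C7 on one side and to the alkene carbon C9 on the other. C7 carries the carbonyl oxygen and is joined through O5 to C2, so the ring holds a cyclic ester group. C2 is a methylene carbon with two hydrogens, and its ring neighbours are O5 and C1. C9 and C1 each carry one hydrogen and share the ring's double bond. The tert-butyl group therefore stands on one end of C3-C7, directly next to the ester group, while the carbon end of C2-O5 bears hydrogens alone.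

The atoms C3, C9, C1 and C2 end up in the diene `[CH2:2]=[CH:1]/[CH:9]=[CH:3]\C(C)(C)C`, and O5 and C7 end up with the carbonyl oxygen in carbon dioxide, `O=[C:7]=[O:5]`. Going through the bonds from one side of the reaction to the other, C3-C7 breaks and C2-O5 breaks, which opens the ring at two places and leaves two molecules. C3-C9 rises to a double bond, C1-C2 rises to a double bond, O5-C7 rises to a double bond, and C9-C1 drops to a single bond. All six changes belong to the same step. C3 ends as an alkene carbon that keeps the tert-butyl group, and the diene is drawn Z about C3-C9.

Each number in a solvent rests on single points at the gas-phase geometries, in electronic energy at B3LYP-D3(BJ)/def2-SVP, and is set against the gas phase; the barrier is counted from the minimum at the reactant end of the path; up to 0.5 kcal/mol counts as about the same.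

For this ring opening, the calculation finds a barrier of 49.9 kcal/mol in the gas phase.

The two ends of this path are the ring and the pair of product molecules.

In acetonitrile the conductor-like model lowers the barrier by 2.5 kcal/mol and SMD lowers it by 1.9 kcal/mol.

In toluene the conductor-like model lowers the barrier by 1.2 kcal/mol and SMD lowers it by 0.7 kcal/mol.

Acetonitrile leaves the barrier 1.3 kcal/mol below where toluene leaves it, both in the conductor-like model.

By charge is meant the IAO charge.

The labelled atoms are the ring atoms as drawn, C3, C9, C1, C2, O5 and C7: at them C3-C7 and C2-O5 break, C3-C9, C1-C2 and O5-C7 rise to double bonds, and C9-C1 drops to a single bond.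

At the transition state the labelled atoms bear about as much charge, signs aside, as at the reactant end of the path.

In every 100 steps computed alike whose labelled atoms bear about as much charge, signs aside, at the transition state, acetonitrile in the conductor-like model lowers the barrier in 48, raises it in 17 and leaves it about the same in 35: this step belongs to the 48 with the lower barrier; in SMD acetonitrile lowers this step's barrier.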